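On seeing `C[NH:4][CH2:5][C:8](NN)=[C:1]=[NH:7]` beside `[H]/[N:7]=[C:1](/[C:8](NN)=[CH2:5])[NH:4]C`, the forecaster thought of a nitrogen that changes carbons. The methylamino nitrogen N4 is bonded to the methylene carbon C5. C5 is bonded to C8, which carries the hydrazino group, and C8 is bonded to C1, which is bonded to N7. In the product N4 stands on C1. The N4-C1 bond forms and the N4-C5 bond breaks. The atoms N4, C5, C8 and C1 make up the ring of four atoms at the transition state.

How high would the barrier be? The forecaster reasoned that a shift through four centres should carry a penalty from the poor alignment of the breaking and forming bonds. It reasoned that C1 would be a receptive site for the lone pair of N4. The forecaster thought that the hydrazino group and the methyl group would push electron density toward the migrating framework, and that this should ease the reorganisation. The barrier was expected to be demanding but passable.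

Where on the path would the transition state lie, and how long would the two partial bonds be? The forecaster expected the product to be the more stable side, and it reasoned that the transition state should therefore not be late. The forming bond was expected to be still long, somewhat beyond the breaking one. The breaking bond was expected to be stretched past a normal single bond. With both partial bonds of like length, the forecaster pictured a central transition state.

Now the geometry of the calculation. In the starting minimum the optimised structure has N4-C5 measuring 1.44 Å at the reactant end of the path. At the saddle point the new contact appears as N4-C1 measuring 1.54 Å at the transition state. On this distance, the forecast of 1.98 Å for N4-C1 came out 0.44 Å too long. The bond that N4 gives up is found as N4-C5 measuring 1.81 Å. The forecast of 1.92 Å for N4-C5 came out 0.11 Å too long, which counts as a hit.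

How far have the two bonds come at that point? A word on the measures is needed: the bond orders are of Wiberg's kind, in the IAO basis and the charges are IAO charges, at B3LYP-D3(BJ)/def2-SVP. By these measures N4-C1 has covered 72% of the way to its product bond order at the transition state, and N4-C5 has covered 39% of the way to its product bond order. Then on average the two forming and breaking bonds stand at 56% of their change in bond order. As to the place of the saddle point on the path, the blind forecast that the transition state would be central holds: the transition state is central.

What does the passage cost? The convention for energies reads as follows: unless something else is named, an energy here is an electronic energy at ωB97M-V/def2-TZVP on geometries from B3LYP-D3(BJ)/def2-SVP in the gas phase, and a barrier is counted from the minimum at the reactant end of the path. The end points of the path are linked by a reaction energy in electronic energy between the minima at the two ends of the path at ωB97M-V/def2-TZVP//B3LYP-D3(BJ)/def2-SVP in the gas phase that comes to -27.5 kcal/mol. The climb to the ring of four atoms comes out as a barrier of 44.7 kcal/mol in electronic energy above the minimum at the reactant end of the path at ωB97M-V/def2-TZVP//B3LYP-D3(BJ)/def2-SVP in the gas phase. For this height, the blind forecast of 38.0 kcal/mol for the barrier in electronic energy above the minimum at the reactant end of the path at ωB97M-V/def2-TZVP//B3LYP-D3(BJ)/def2-SVP in the gas phase came out 6.7 kcal/mol too low.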